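The fragmentation under discussion is `C[O:4][CH2:2][C:9](O)(O)[C:8]#N>>O[C:9](O)=[CH2:2].C[O:4][C:8]#N`, in which one molecule gives two. The level is B3LYP-D3/TZVP in the gas phase and the energies are given in electronic energy, unless something else is named; a barrier is counted from the reactant as the data set optimised it on its own. The saddle point and the energies, at B3LYP-D3/TZVP, come from the RGD1 data set, which assigned the saddle point to this reaction with a trained classifier and reports no path followed from it at a DFT level; ours, on the data set's geometries, are the bond orders and charges, at B3LYP-D3(BJ)/def2-SVP. How high is the barrier, and what is the reaction energy?

The solution begins with the drawn structures. In the reactant `C[O:4][CH2:2][C:9](O)(O)[C:8]#N`, the carbon C9 bears two hydroxyl groups, the cyano carbon C8 and the methylene carbon C2, and C2 in turn carries the methoxy oxygen O4. In the products, `O[C:9](O)=[CH2:2]` keeps C9 and C2, while `C[O:4][C:8]#N` holds O4 bonded to C8. Three bonds must therefore be exchanged. O4-C8 forms. C9-C8 breaks. C2-O4 breaks. C9-C2, drawn single in the reactant, rises to a double bond in the product. The four atoms C2, O4, C8 and C9 are thus the whole of the reacting set, and at the transition state they form a ring of four atoms.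

What do the distances in that ring look like? The saddle point shows 1.48 Å for O4-C8 and 1.62 Å for C9-C8 and 1.95 Å for C2-O4 at the transition state.

Lengths alone do not say how much bonding remains, and a second measure is needed: the charges are IAO charges and the bond orders are of Wiberg's kind, in the IAO basis, at B3LYP-D3(BJ)/def2-SVP on the data set's geometries. Of the two breaking bonds, which keeps the greater bond order? The calculation gives that the bond order of C2-O4 at the transition state, 0.44, is smaller than that of C9-C8, 0.74. The new bond appears as O4-C8 with a bond order of 0.77 at the transition state, and the carbon-carbon bond of the ring that is kept appears as C9-C2 with a bond order of 1.11.

How far has each bond come, as a share of its own change between reactant and product? On the forming bond, O4-C8 has made 65% of its change in bond order. On the two breaking bonds, C9-C8 has made 25% of its change in bond order, and C2-O4 has made 55% of its change in bond order. The calculation then gives two comparisons: at the transition state, O4-C8 is further along than C9-C8, and at the transition state, C9-C8 is less advanced than C2-O4. How even is the exchange as a whole, and where does the saddle point stand between the two sides? The calculation gives a synchronicity of 0.76 at the transition state; the three forming and breaking bonds have made 48% of their change in bond order on average at the transition state, and the saddle point is central.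

How is charge spread over the ring? The calculation places a charge of -0.31 e on O4 at the transition state and a charge of 0.20 e on C8, with a charge of 0.34 e on C9 and a charge of -0.09 e on C2.

There remain the energies. What does the four-membered exchange cost? The calculation gives a barrier of 72.4 kcal/mol in electronic energy at B3LYP-D3/TZVP in the gas phase (above the reactant as the data set optimised it on its own). How do the two products compare with the reactant? The calculation gives a reaction energy of 29.0 kcal/mol in electronic energy at B3LYP-D3/TZVP in the gas phase (between the molecules of the two sides, each as the data set optimised it on its own). For the back reaction, in which the two products recombine, it gives a 43.4 kcal/mol reverse barrier in electronic energy at B3LYP-D3/TZVP in the gas phase (above the separate products, each as the data set optimised it on its own).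

The answer: a barrier of 72.4 kcal/mol in electronic energy at B3LYP-D3/TZVP in the gas phase (above the reactant as the data set optimised it on its own); a reaction energy of 29.0 kcal/mol in electronic energy at B3LYP-D3/TZVP in the gas phase (between the molecules of the two sides, each as the data set optimised it on its own).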